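The bonds to be made and broken stand in `FC(F)(F)[C:2]#[N+:8][S-:1].C/[CH:7]=[N:5]/c1ccccc1>>C[C@@H:7]1[S:1][N:8]=[C:2](C(F)(F)F)[N:5]1c1ccccc1`: C2-N5 forms, and S1-C7 forms. No bond is lost outright. As drawn, from left to right, this step is a 1,3-dipolar cycloaddition of a nitrile sulfide to an imine. In the nitrile sulfide, C2 carries the trifluoromethyl group and is joined by a triple bond to N8. N8 bears the formal positive charge and is joined by a single bond to S1, a terminal sulfur with the formal negative charge. In the imine, C7 carries a methyl group and one hydrogen and is joined by a double bond to N5, which carries a phenyl group. The product is one neutral molecule with no formal charges, built on a five-membered ring that runs through S1, N8, C2, N5 and C7 and closes back on S1. The new bond C2-N5 joins the nitrile carbon to the imine nitrogen, and the new bond S1-C7 joins the sulfur to the imine carbon. C2-N8 drops from a triple to a double bond and is the one double bond of the ring. N5-C7 drops to a single bond. N5 ends up with three partners: C2, C7 and the phenyl group. C7 has four different partners, namely S1, N5, the methyl group and hydrogen, and the product is drawn with one defined configuration at this stereocentre. Each reaction energy is taken between the separate, relaxed molecules of the two sides; electronic energies in the gas phase are used throughout; both levels are run on one set of geometries, from B3LYP-D3(BJ)/def2-SVP. The reaction energy of this step is -47.6 kcal/mol at B3LYP-D3(BJ)/def2-SVP, -54.4 kcal/mol at ωB97M-V/def2-TZVP, a shift of -6.8 kcal/mol. In this class, with 69 steps counted, the shift has a median of -5.4 kcal/mol, eight of ten from -6.8 kcal/mol to -4.4 kcal/mol; this step is among those counted and lies at the lower end of that span. With a further step of this class in hand, the class's rule gives that step's reaction energy at ωB97M-V/def2-TZVP as the one at B3LYP-D3(BJ)/def2-SVP less 5.4 kcal/mol; 1.4 kcal/mol is the margin (how far that span reaches from its median); it is the shift's spread that the margin measures: how near either level comes to the true value is another matter. This step by the rule: -47.6 kcal/mol less 5.4 kcal/mol comes to -53.0 kcal/mol; at ωB97M-V/def2-TZVP the calculation gives -54.4 kcal/mol; the difference, 1.4 kcal/mol, is inside the margin.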